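`CC(C)O[CH2:1][C:4](=O)[CH:8]=[N+:5]=[N-:6]`

C1-C8 is the new bond to be made. C1-C4 and C8-N5 are the bonds that break. All three can be read off the drawn reaction: `CC(C)O[CH2:1][C:4](=O)[CH:8]=[N+:5]=[N-:6]>>CC(C)O[CH2:1][CH:8]=[C:4]=O.[N:5]#[N:6]`. The step drawn here, read from left to right, is a Wolff rearrangement. The reactant, `CC(C)O[CH2:1][C:4](=O)[CH:8]=[N+:5]=[N-:6]`, is a diazo ketone. An isopropyl group sits on an ether oxygen, and that oxygen is bonded to the methylene carbon C1. C1 is bonded to the carbonyl carbon C4, which carries its oxygen through a double bond. C4 is bonded in turn to C8, a carbon bearing one hydrogen, and C8 is the carbon of the diazo group. In that group C8 is double-bonded to N5, which carries the formal positive charge, and N5 is double-bonded to N6, which carries the formal negative charge. The molecule as a whole is neutral. The ether oxygen and the isopropyl group stand outside the bonds that change, and they travel with C1. C8-N5 breaks, and N5 leaves with N6 as a separate molecule, `[N:5]#[N:6]`, in which N5-N6 rises to a triple bond. C1-C4 breaks, and C1, with its two hydrogens and its isopropoxy group, passes to C8: C1-C8 is the new bond. C4-C8 rises to a double bond. The organic product, `CC(C)O[CH2:1][CH:8]=[C:4]=O`, is a ketene: C8 now bears C1, one hydrogen and a double bond to C4, and C4 bears double bonds to C8 and to its oxygen and carries no other group. Neither product carries a formal charge. The geometries come from B3LYP-D3(BJ)/def2-SVP; the barriers, electronic energies in the gas phase, count from the reactant at its lowest located minimum. -5.6 kcal/mol: by so much this step's barrier moves from B3LYP-D3(BJ)/def2-SVP, 46.1 kcal/mol, to B3LYP-D3(BJ)/def2-TZVP, 40.5 kcal/mol. For that change the class's median is -5.7 kcal/mol over 97 steps computed alike; eight of ten lie between -6.3 kcal/mol and -4.9 kcal/mol; this step lies inside that span. In eight of ten or more of these steps the class's median, added to the barrier at B3LYP-D3(BJ)/def2-SVP, gave the barrier at B3LYP-D3(BJ)/def2-TZVP to within 0.8 kcal/mol: on a next step of the class computed alike allow for that much. For this step too the sum came within the allowance: 40.4 kcal/mol, 0.1 kcal/mol from its barrier at B3LYP-D3(BJ)/def2-TZVP.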